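`[CH:8]#[N+:1][CH2-:2].CO[C:7](C)=[CH2:6]`

Only one thing changes between these two reactions: the group on C7. In the methoxy member the alkene is `C=C(C)OC`, in the formyl member it is `C=C(C)C=O`, and each of them meets `C#[N+][CH2-]`. Follow the labels with me in `[CH:8]#[N+:1][CH2-:2].CO[C:7](C)=[CH2:6]>>CO[C@@:7]1(C)[CH2:2][N:1]=[CH:8][CH2:6]1` for the methoxy member and in `[CH:8]#[N+:1][CH2-:2].C[C:7](C=O)=[CH2:6]>>C[C@:7]1(C=O)[CH2:2][N:1]=[CH:8][CH2:6]1` for the formyl member. What has to happen? Two bonds form, C8-C6 and C2-C7, while C6-C7 drops to a single bond and N1-C8 drops from a triple to a double bond. The product in each case holds a five-membered ring. Now, where does the varied group sit relative to all this? Directly on C7, an atom that gains a new bond. C7 keeps its methyl group and ends up carrying the varied group as well, while C6, its neighbour, is a plain methylene end in both alkenes.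

You should now have some questions in front of you. How high is the barrier with each group? How long is each new bond at the transition state? How evenly do the two bonds form? Where does the charge sit on the reacting atoms? And where does the step end?

Take the energy to begin with: the level is ωB97M-V/def2-TZVP//B3LYP-D3(BJ)/def2-SVP in the gas phase and the energies are given in electronic energy, unless something else is named; a barrier is counted from the separated molecules. Here is the effect of the change: from the formyl member to the methoxy member the barrier in electronic energy above the separated molecules at ωB97M-V/def2-TZVP//B3LYP-D3(BJ)/def2-SVP in the gas phase goes up by 12.8 kcal/mol, from 2.7 kcal/mol to 15.5 kcal/mol. Set beside that, the barrier in electronic energy above the separated molecules at B3LYP-D3(BJ)/def2-SVP in the gas phase for the methoxy member, 12.3 kcal/mol, is higher than that for the formyl member, -0.7 kcal/mol.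

Now open up the two transition states. For what follows, the charges are IAO charges and the bond orders are of Wiberg's kind, in the IAO basis, at B3LYP-D3(BJ)/def2-SVP. The varied group stands on C7. The bond to ask about next is therefore the one that C7 makes with C2. How long is it? C2-C7 at the transition state of the methoxy member, 2.39 Å, is shorter than that bond at the transition state of the formyl member, 2.69 Å. And what about the bond at the other end of the alkene? C8-C6 at the transition state of the methoxy member, 2.37 Å, is longer than that bond at the transition state of the formyl member, 2.30 Å.

How evenly do the two bonds form within each member? Take the methoxy member: C8-C6 at the transition state of the methoxy member, 2.37 Å, and C2-C7, 2.39 Å, are about the same, and C8-C6 and C2-C7 are about equally far along at the transition state of the methoxy member. Turn to the formyl member: C2-C7 at the transition state of the formyl member, 2.69 Å, is longer than C8-C6, 2.30 Å. Where on the path do these saddle points lie? The transition state is early in both members.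

Next, the charges, beginning with the atom that carries the group. The charge on C7 at the transition state of the formyl member, -0.07 e, is more negative than that at the transition state of the methoxy member, 0.18 e. What about its neighbour? The charge on C6 at the transition state of the formyl member, -0.25 e, is more positive than that at the transition state of the methoxy member, -0.36 e. Move across to the other molecule: the charge on C2 at the transition state of the formyl member, -0.21 e, is more positive than that at the transition state of the methoxy member, -0.24 e, and the charge on C8 at the transition state of the formyl member, -0.09 e, and that at the transition state of the methoxy member, -0.11 e, are about the same.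

Where does the step end? The reaction energy in electronic energy between the separate, relaxed molecules of the two sides at ωB97M-V/def2-TZVP//B3LYP-D3(BJ)/def2-SVP in the gas phase for the methoxy member, -70.4 kcal/mol, is higher than that for the formyl member, -72.7 kcal/mol.

Does the C2-C7 distance at the transition state go along with the barrier here?

In this pair the lower barrier in electronic energy above the separated molecules at ωB97M-V/def2-TZVP//B3LYP-D3(BJ)/def2-SVP in the gas phase goes with the longer C2-C7 distance at the transition state.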